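Across the reaction `C=C/[CH:1]=[N+:6](\C)[CH2-:5].C[C:3]#[CH:9]>>C=C[C@@H:1]1[N:6](C)[CH2:5][CH:9]=[C:3]1C`, two bonds have to be made, C1-C3 and C5-C9, and none has to be broken outright. As drawn, from left to right, this step is a 1,3-dipolar cycloaddition of an azomethine ylide to an alkyne. In the ylide, N6 carries the formal positive charge and has three neighbours: a methyl group, C1 through a double bond, and C5 through a single bond. C5 is a methylene end with the formal negative charge. C1 bears one hydrogen and a vinyl group. The three atoms C1, N6 and C5 thus make up a chain, and its two carbon ends, C1 and C5, are the atoms that take up the new bonds. The alkyne is propyne: C3 bears the methyl group, C9 is the terminal carbon with its one hydrogen, and C3-C9 is the triple bond. The pairing as drawn joins C1 to the methyl-bearing carbon C3 and C5 to the terminal carbon C9. In the same step, C1-N6 drops to a single bond and C3-C9 drops to a double bond. N6-C5 is drawn single on both sides. The vinyl group is drawn the same on both sides as well. The product is neutral, with a new five-membered ring of C1, C3, C9, C5 and N6: N6 is an uncharged amine nitrogen bearing its methyl group, C1 is a stereocentre bearing the vinyl group and one hydrogen, and C5 is a ring methylene. Both barriers are electronic energies in the gas phase, counted from the complex of the two partners, on geometries from B3LYP-D3(BJ)/def2-SVP. Counted from the separated molecules this step's barrier at B3LYP-D3(BJ)/def2-SVP is negative, -0.5 kcal/mol: the two first bind to a complex 6.0 kcal/mol below them, and the saddle point still lies below where they started; so the barriers here count from that complex. The depth of the complex is no sharp number here: in a double-zeta basis close partners borrow each other's basis functions, and that lowers both the complex and the transition state by a few kcal/mol against the separated molecules. Between B3LYP-D3(BJ)/def2-SVP and ωB97M-V/def2-TZVP this step's barrier moves by +1.0 kcal/mol: from 5.5 kcal/mol to 6.5 kcal/mol. The 137 steps of its class computed alike show +1.1 kcal/mol in the median for that change, eight of ten between 0.0 kcal/mol and +1.7 kcal/mol: this step lies inside that span. The barrier at B3LYP-D3(BJ)/def2-SVP with the class's median added came within 1.1 kcal/mol of the barrier at ωB97M-V/def2-TZVP in eight of ten or more of these steps: allow for as much on a next step of the class. On this step itself 5.5 kcal/mol with the median added gives 6.6 kcal/mol, 0.1 kcal/mol from the 6.5 kcal/mol at ωB97M-V/def2-TZVP: within that allowance; taken as it is, the barrier at B3LYP-D3(BJ)/def2-SVP misses that at ωB97M-V/def2-TZVP by 1.0 kcal/mol; this step is itself among the 137 steps counted.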